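`C/[CH:4]=[N+:6](/C)[O-:9].NC(=O)[CH:3]=[CH2:2]>>C[C@H:4]1[N:6](C)[O:9][C@@H:3](C(N)=O)[CH2:2]1`

`C=C/[CH:4]=[N+:6](/C)[O-:9].NC(=O)[CH:3]=[CH2:2]>>C=C[C@@H:4]1[N:6](C)[O:9][C@H:3](C(N)=O)[CH2:2]1`

The pair shown is made of two reactions of a single class: from left to right as drawn, a 1,3-dipolar cycloaddition of a nitrone to an alkene each time.

The single change between the two reactions is the group on C4: the methyl member has a methyl group there, and the vinyl member has a vinyl group. The left-hand side of each reaction holds two separate molecules. One is the nitrone, with a double bond C4-N6, a positive charge on N6, and O9 on N6 with a negative charge. The other is the alkene, with a double bond C2-C3, C2 a bare methylene end and C3 carrying the carbamoyl group. The right-hand side of each reaction holds one molecule, a ring of five atoms in the sequence C4, N6, O9, C3, C2. The right-hand side has two bonds that the left-hand side lacks: C4-C2 forms and O9-C3 forms. C4-N6 drops to a single bond, C2-C3 drops to a single bond, and the two formal charges are gone. The changed group sits directly on C4, an atom whose bonds change, on both sides: on the left-hand side on the carbon of the double bond to N6, on the right-hand side on the ring carbon joined to N6 and C2.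

Structures are not part of the comparison: reactants and products are those of B3LYP-D3(BJ)/def2-SVP, and so are the harmonic frequencies; lower means further towards the negative; at 1.0 kcal/mol or less apart, two reaction energies are too close to call; right-hand side less left-hand side, taken between the separate, relaxed molecules of the two sides: that is either member's reaction energy; only the kind of energy changes; level and medium stay B3LYP-D3(BJ)/def2-SVP and the gas phase; free energy is meant at 298.15 K, with each molecule as an ideal gas at 1 atm; a product that is one molecule has less free motion than the two reactants had, and only the free energy counts that loss of entropy.

Taken in electronic energy, the reaction energy is -32.8 kcal/mol in the methyl member's case and -26.6 kcal/mol in the vinyl member's: a difference of 6.2 kcal/mol, and the methyl member lies lower.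

In free energy, -14.4 kcal/mol is computed as the reaction energy of the methyl member, -8.8 kcal/mol as that of the vinyl member; the methyl member's reaction energy is the lower of the two, by 5.6 kcal/mol.

On paper, the vinyl member's reaction forwards and the methyl member's backwards add up to an exchange, whose energy is the vinyl member's reaction energy less the methyl member's.

The shifts from electronic energy to free energy are +18.4 kcal/mol (the methyl member) and +17.8 kcal/mol (the vinyl member); the difference between the two changes by 0.6 kcal/mol, from +6.2 kcal/mol to +5.6 kcal/mol.

Within the class (286 counted pairs from 353 reactions), the median sizes are 17.5 kcal/mol for the shift of a reaction energy and 0.5 kcal/mol for the change of a difference; in eight pairs out of ten the change stays at 1.0 kcal/mol or less; of 195 pairs with a lower member in electronic energy, that member is still the lower in free energy in 174, the other one in none, and the call is too close in 21; that count includes this pair.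

Looking ahead to the next pair of this class, carry the difference in electronic energy over unchanged; eight times out of ten the difference in free energy lies within 1.0 kcal/mol of that; of the 195 ranked pairs the ranking survives in 174; one reaction energy alone shifts by 17.5 kcal/mol in the median, at least double the 0.5 kcal/mol of a difference; the 1.0 kcal/mol reflects how the differences scatter, not how accurate the harmonic treatment is.

This pair: a change of 0.6 kcal/mol in the difference, within the 1.0 kcal/mol that covers eight pairs in ten; and the methyl member keeps the lower reaction energy from electronic energy to free energy.

How often such an estimate holds was counted on some computed cases of the class; for further cases it may hold less often.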